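We draw `[c:6]1([c:7](-[c:2]2[c:3]([C:8](=O)OCC)sc([c:1]2C#N)SC(C)C)[cH:5]cc(c1)OC)OC`, compound P, and start at the ethyl group of the ester. Through the ester oxygen we reach the carbonyl carbon C8, then step onto C3 of a thiophene ring. The ring sulfur lies on one side of C3, and beyond it a carbon holds an isopropylsulfanyl group. On the other side of C3 lies C2, and there the bond C2-C7 carries us into a benzene ring with a pair of methoxy groups, one of them opposite C7. Now we draw `O(c1cc[c:17]([c:16](-[c:13]2[c:18]([C:10]#N)c(=O)[nH]c(-c3ccc(Br)cc3)[cH:15]2)[cH:9]1)[O:11]C)C`, compound Q, and start at the bromine. We cross the bromophenyl ring and enter a pyridone ring at the carbon bonded to its ring nitrogen, which holds a hydrogen. From there we pass C15 and reach C13, and the bond C16-C13 leads into a benzene ring with a pair of methoxy groups, one of them on the carbon bonded to C9.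

Each shows a turn around the bond between two aromatic rings, through the flat form. Here the thiophene and the pyridone play the same role, each facing a dimethoxybenzene ring across the axis. Geometries and energies stem from the neural network potential OrbMol v2. We look first at the neighbours. Of the four atoms beside the axis of compound P, C3 bears an acyl carbon, C1 bears a cyano group, C6 bears a methoxy group and C5 bears a hydrogen. Next to the axis of compound Q, C17 bears a methoxy group, C9 bears a hydrogen, C18 bears a cyano group and C15 bears a hydrogen. Alike, then: each axis has a methoxy group on the benzene side and a cyano group on the other side. The difference lies in the remaining seat on the heteroaromatic ring, an acyl carbon in compound P and a hydrogen in compound Q.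

Where do these neighbours go when the rings line up? In the flat form of compound P C3 lines up with C5, and C1 with C6. The twist about C2-C7 of compound P moves from about 55° through 3° at the saddle point to about 60°. What happens at the ester meanwhile? C8-C3 of compound P turns as well on the way. Where C3 of compound P passes C5, C8···H5 closes to 2.14 Å at the transition state. Now we put energies on the board. Counting starts at the starting form, in gas-phase electronic energy. On that scale we write a 17.3 kcal/mol barrier for compound P. One starting conformer of each molecule was followed. The end of compound P lies at 0.3 kcal/mol against the start, which counts as level. The potential was trained to match ωB97M-V in def2-TZVPD.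

We leave the thiophene and turn to the pyridone with the same questions. In the flat form of compound Q C17 lines up with C15, and C9 with C18. The angle between the two ring planes of compound Q is about 50° in the form it leaves, 0° at the saddle and about 55° in the form it reaches. The torsion angle C17-C16-C13-C18 of compound Q is 180° at the saddle. On the edge where C17 of compound Q faces C15, the closest contact at the saddle point is O11···H15 at 1.92 Å. At the saddle point, where C9 of compound Q meets C18, H9···C10 is down to 2.04 Å. How far does the axis stretch on the way over? C16-C13 of compound Q is 1.48 Å in the form it leaves, 1.50 Å in the transition state and 1.48 Å in the form it reaches. And what does the angle at C16 do? At the transition state the angle C9-C16-C13 of compound Q comes to 119°; it is 120° in the form it leaves and 119° in the form it reaches. The energy profile now gives a barrier of 9.4 kcal/mol for compound Q. End minus start of compound Q comes to 0.2 kcal/mol, and the two count as level. Each molecule has one computed saddle point here, and more may exist.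

We now write the barriers side by side on the board. The barrier of compound P is 7.9 kcal/mol higher than that of compound Q. We keep a caution beside that figure. These are different molecules, so a gap in barrier need not come from the axis alone.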